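What a forecaster had in hand for this case was short: the two structures, the bonds that change, the level and the medium. It had no number from the calculation, neither an energy nor a length, and it could not see the saddle point.

The step as drawn is `O=S(=O)(c1ccccc1)[N:9]=[N+:3]=[N-:6].CC(=O)[C:8]#[CH:1]>>CC(=O)[c:8]1[n:9](S(=O)(=O)c2ccccc2)[n:3][n:6][cH:1]1`. The step drawn here, read from left to right, is a 1,3-dipolar cycloaddition of an azide to an alkyne. Partner A is `[N-:6]=[N+:3]=[N:9]S(=O)(=O)c1ccccc1`, which bears N3, N6 and N9, and partner B is `[CH:1]#[C:8]C(C)=O`, which bears C1 and C8. In the drawing, N9 is the azide nitrogen bonded to the sulfur of the phenylsulfonyl group, N3 is the central nitrogen and N6 is the terminal one. The alkyne carries an acetyl group on C8 and a hydrogen on C1, and C8-C1 is drawn as a triple bond. Two bonds form, N9-C8 and N6-C1. The product is drawn with a five-membered ring of three nitrogens and two carbons. There the sulfonyl group stays on N9 and the acetyl group on C8, and these two atoms are neighbours.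

From these structures the forecaster reasoned that the acetyl group would withdraw electron density from the alkyne and leave C1 as its electron-poor site. It mistook N6 for the nucleophilic end of the dipole, which in an azide is the substituted nitrogen N9, and reasoned that N6 would pair with C1. The forecaster thought that the sulfonyl group would weaken the dipole as a nucleophile but would lower its unoccupied orbital. With the two ends mistakenly reversed, it inferred that N9 would become electrophilic and would accept density from C8, though the azide's electrophilic end is N6. The forecaster judged that these supposedly complementary polarizations should lower the barrier relative to an unactivated azide and alkyne, and it guessed a value for the barrier from that comparison. It expected a clearly asynchronous transition state, with N6-C1 the shorter of the two forming bonds and N9-C8 the longer. It reasoned that N9-C8 would trail because the carbon next to the carbonyl should be less electron-rich, which is mistaken as a ranking of the two alkyne carbons, since C1 is the electron-poor one. The forecaster pictured the cycloaddition as strongly exergonic, with a triple bond and a linear dipole going over into a ring. It concluded that the transition state should be early and that both forming bonds should still be long relative to their final values.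

Energies come next in this discussion. The level is ωB97X-D/def2-TZVP//B3LYP-D3(BJ)/def2-SVP in the gas phase and the energies are given in free energy (harmonic, 1 atm), unless something else is named; a barrier is counted from the complex of the two partners. The path as a whole comes to a reaction energy of -50.1 kcal/mol in free energy (harmonic, 1 atm) between the minima at the two ends of the path at ωB97X-D/def2-TZVP//B3LYP-D3(BJ)/def2-SVP in the gas phase. The next question is the climb from the complex of the two partners. The barrier in free energy (harmonic, 1 atm) above the complex of the two partners in the gas phase, always with the saddle point and the minima on both sides as optimised at B3LYP-D3(BJ)/def2-SVP, comes to 21.1 kcal/mol at B3LYP-D3(BJ)/def2-SVP, 22.2 kcal/mol at B3LYP/6-31G(d), 19.3 kcal/mol at B3LYP-D3(BJ)/6-31G(d), 24.1 kcal/mol at M06-2X/6-31G(d) and 27.0 kcal/mol at ωB97X-D/def2-TZVP. The blind forecast of 21.0 kcal/mol for the barrier in free energy (harmonic, 1 atm) above the complex of the two partners at ωB97X-D/def2-TZVP//B3LYP-D3(BJ)/def2-SVP in the gas phase lies 6.0 kcal/mol under the calculated value.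

The geometry of the saddle point is the next matter. The saddle point carries a single imaginary frequency of 423i cm-1, and along the path the bonds change in one stage. N9-C8 makes up 32% of the stretching of the two forming bonds in the imaginary mode, and N6-C1 makes up 68% of the stretching of the two forming bonds in the imaginary mode. The optimised structure has an N9-C8 distance of 2.24 Å at the transition state. The forecast of 2.42 Å for N9-C8 is 0.18 Å longer than the calculated value. At the terminal nitrogen the calculation locates an N6-C1 distance of 2.07 Å. The forecast of 2.12 Å for N6-C1 is 0.05 Å longer than the calculated value and counts as a hit. For reference, the finished ring has an N9-C8 distance of 1.38 Å at the product end of the path and an N6-C1 distance of 1.36 Å.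

By bond order is meant the Wiberg bond order in the IAO basis, by charge the IAO charge, at B3LYP-D3(BJ)/def2-SVP. In those terms the saddle point has N9-C8 with a bond order of 0.25 at the transition state and N6-C1 with a bond order of 0.36. The partners' own frameworks appear as N3-N6 with a bond order of 2.13 and C8-C1 with a bond order of 2.48. N9-C8 has made 20% of its change in bond order, and N6-C1 has made 26% of its change in bond order. On average the two forming bonds stand at 23% of their change in bond order. The blind forecast that the transition state would be early holds: the transition state is early.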